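The bonds to be made and broken are read from the labels of the reaction `F[C:9](=[CH2:8])[CH:5]=[O:3].C1CO[CH:6]=[CH:4]C1>>F[C:9]1=[CH:5][O:3][C@@H:6]2OCCC[C@@H:4]2[CH2:8]1`. Two bonds form, C8-C4 and O3-C6, and each is a new ring bond. No bond breaks outright; four bonds change order instead. C9-C5 rises to a double bond. C8-C9 drops to a single bond, C5-O3 drops to a single bond, and C4-C6 drops to a single bond.

The structures show where these changes come from. In `[CH2:8]=[C:9](F)[CH:5]=[O:3]` the atoms O3, C5, C9 and C8 make up a chain: O3 is double-bonded to C5, C5 is singly bonded to C9, and C9 is double-bonded to the methylene end C8. C9 also carries the fluorine, and the bond to fluorine stays as it is throughout the step. In `[CH:4]1=[CH:6]OCCC1` the reacting unit is the ring double bond between C4 and C6. That ring has six atoms: one oxygen, C6, C4 and three methylene carbons. C6 is the carbon bonded to the ring oxygen, and C4 is bonded to a ring methylene group.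

The ends of the chain are C8 and O3, and the ends of the ring double bond are C4 and C6. C8 meets C4, and O3 meets C6. Drawn with arrows, three double bonds give way to two new single bonds and one new double bond. In the product `F[C:9]1=[CH:5][O:3][C@@H:6]2OCCC[C@@H:4]2[CH2:8]1` a new ring of six atoms, O3, C5, C9, C8, C4 and C6, shares the bond between C4 and C6 with the old ring. C6 now carries two oxygens, O3 and the oxygen of the old ring. C8 is now a ring methylene group between C4 and C9, and O3 is bonded to C5 of the new double bond. C4 and C6 are both stereocentres as drawn, each bearing one hydrogen. At the saddle point leading to this product, the reacting atoms form a ring of six atoms, and the shape is exo.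

Each number in a solvent rests on single points at the gas-phase geometries, in electronic energy at B3LYP-D3(BJ)/def2-SVP, and is set against the gas phase; the barrier is counted from the complex of the two partners; up to 0.5 kcal/mol counts as about the same. For this saddle point the calculation gives a barrier of 25.9 kcal/mol in the gas phase. Acetonitrile lowers the barrier by 3.4 kcal/mol in the conductor-like model and lowers it by 3.6 kcal/mol in SMD. Toluene lowers the barrier by 1.8 kcal/mol in the conductor-like model and lowers it by 1.6 kcal/mol in SMD. Of the two solvents in the conductor-like model, acetonitrile gives the lower barrier, by 1.6 kcal/mol. Charges are IAO charges. The labelled atoms are, as drawn, O3, C4, C5, C6, C8 and C9: C8-C4 and O3-C6 form between them, C9-C5 rises to a double bond, and C8-C9, C5-O3 and C4-C6 each drop to a single bond. At the transition state the labelled atoms bear about as much charge, signs aside, as at the reactant end of the path. Of every 100 steps computed alike whose labelled atoms bear about as much charge, signs aside, at the transition state, acetonitrile in the conductor-like model lowers the barrier in 55, leaves it about the same in 33 and raises it in 12: this step is one of the 55 with the lower barrier; in SMD acetonitrile lowers this step's barrier.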